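At the reactant end of the path, before any bond has started to change, there is a single molecule, `CSC(=S)OC[C@H](C)c1ccccc1`. The step as a whole, with its reacting atoms labelled, is `CS[C:5](=[S:2])[O:8][CH2:3][C@H:1](C)c1ccccc1>>CS[C:5]([SH:2])=[O:8].C[C:1](c1ccccc1)=[CH2:3]`. As drawn, from left to right, this step is a Chugaev elimination.

The reactant is built around C5, a carbon that carries three groups: a methylthio group, the doubly bound sulfur S2 and the singly bound oxygen O8. O8 is joined to the methylene carbon C3, which is joined in turn to C1. C1 is the stereocentre of the molecule: besides C3, it bears a methyl group, a phenyl ring and the hydrogen H1.

Between the two ends of the step, one bond forms and two break. The new bond is H1-S2: the hydrogen on C1 ends up on the sulfur. H1-C1 breaks, and C3-O8 breaks. Three further bonds change order: C1-C3 rises to a double bond, O8-C5 rises to a double bond, and C5-S2 drops to a single bond. The oxygen O8 passes from two single bonds, to C5 and C3, to one double bond to C5. The sulfur S2 passes from one double bond to C5 to single bonds to C5 and H1.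

One molecule becomes two. The fragment holding C5 leaves as `CS[C:5](=[O:8])[SH:2]`, in which C5 keeps its methylthio group, O8 is the doubly bound atom and S2 carries the former H1. The fragment holding C1 and C3 is the alkene `[CH2:3]=[C:1](C)c1ccccc1`, with the methyl group and the phenyl ring on C1 and a methylene end at C3. C1 carries three groups in this alkene, and the stereocentre of the reactant is gone. C3 keeps both of its hydrogens.

Every atom that changes a bond lies on one chain of the reactant: H1, C1, C3, O8, C5, S2. The methylthio group, the methyl group and the phenyl ring stand beside this chain, attached at C5 and C1, and as drawn none of their own bonds changes. At the saddle point the six reacting atoms form a ring.

How far a bond has come means the share that it has made of its change in Wiberg bond order between the path's two ends; energies are electronic, at B3LYP-D3(BJ)/def2-SVP, in the gas phase, counted from the minimum at the reactant end of the path. The barrier comes to 37.9 kcal/mol, the reaction energy to +1.9 kcal/mol. At the saddle point H1-S2 measures 1.79 Å (bond order 0.33), H1-C1 measures 1.25 Å (bond order 0.55) and C3-O8 measures 2.00 Å (bond order 0.37). There the three forming and breaking bonds have come 44% of their way on the mean; in its class, 61 steps computed alike, the median is 45% and eight of ten lie between 40% and 51%: this step lies inside that span. Halved at the median of their reaction energies, +3.3 kcal/mol, these steps show a median of 42% at the saddle points of the half with the lower reaction energies and of 48% in the other half: in this class the bonds have come less far at the saddle points of the steps with the lower reaction energies; this step is of the half with the lower reaction energies. Three classes computed alike, in the order of their median reaction energies, each with that median and with the median of how far the bonds have come at its saddle points: 39 steps of the kind a gas-phase shift of a hydrogen from oxygen to silicon within the Lewis adduct of a silylene with a single water or alcohol molecule, the second half of the insertion into the O-H bond: -55.9 kcal/mol, 60%; 468 steps of the kind a 1,3-dipolar cycloaddition of an azide to an alkene: -20.4 kcal/mol, 35%; this step's own class, 61 steps: +3.3 kcal/mol, 45%. In this step's class the bonds have come within 6 points of the class's median in eight of ten or more of the steps: so much to allow for on a next step of the class; less far the lower that next step's reaction energy.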